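A: Which number is "the barrier" of this step, when one saddle point can be quoted as several?

B: Begin with the bonds, read off the drawing `Clc1cccc(/[CH:6]=[CH:4]/[CH:1]=[CH:7]\[CH:9]=[CH:2]/[CH:11]=[CH2:5])c1>>Clc1cccc([C@@H:6]2[CH2:5]\[CH:11]=[CH:2]/[CH:9]=[CH:7]\[CH:1]=[CH:4]/2)c1`. C5-C6 forms, joining the two ends of the chain, and nothing in the drawing breaks outright. Each of C11-C2, C9-C7 and C1-C4 rises to a double bond, and each of C5-C11, C2-C9, C7-C1 and C4-C6 drops to a single bond. The drawn product carries an eight-membered ring, with the chlorinated benzene ring attached to it at C6.

As drawn, from left to right, this step is an 8 pi electrocyclic ring closure of an octatetraene.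

The barrier is counted from the lowest conformer of the tetraene; the reactant end of the computed path is a coiled form of the chain that lies above that conformer, so a height counted from that end is smaller and is not the barrier of the reaction.

What is open, then? How high does the saddle point stand above the reactant? Does that height hold from one kind of energy to the next? What do the treatment of the low modes and the choice of standard state do to it?

One convention comes first: energies are given in electronic energy at ωB97M-V/def2-TZVP//B3LYP-D3(BJ)/def2-SVP in the gas phase and a barrier is counted from the reactant at its lowest located minimum, unless something else is named. On that footing, the calculation finds a 15.9 kcal/mol barrier at ωB97M-V/def2-TZVP//B3LYP-D3(BJ)/def2-SVP in the gas phase, in electronic energy, above the reactant at its lowest located minimum. Think of this as the bottom rung of a ladder. The next rung is a 16.6 kcal/mol barrier at ωB97M-V/def2-TZVP//B3LYP-D3(BJ)/def2-SVP in the gas phase, in electronic energy with zero-point energy, above the reactant at its lowest located minimum. Above it comes a 15.5 kcal/mol barrier at ωB97M-V/def2-TZVP//B3LYP-D3(BJ)/def2-SVP in the gas phase, in enthalpy, above the reactant at its lowest located minimum.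

The free energy of activation is the difference in Gibbs energy between the transition state and the starting minimum, the quantity that enters the rate constant.

The harmonic treatment gives the step an 18.8 kcal/mol barrier at ωB97M-V/def2-TZVP//B3LYP-D3(BJ)/def2-SVP in the gas phase, in free energy (harmonic, 1 atm), above the reactant at its lowest located minimum. Moving to the other standard state, the computed value is an 18.8 kcal/mol barrier at ωB97M-V/def2-TZVP//B3LYP-D3(BJ)/def2-SVP in the gas phase, in free energy (harmonic, 1 M), above the reactant at its lowest located minimum. A different handling of the low modes leaves the saddle point with an 18.2 kcal/mol barrier at ωB97M-V/def2-TZVP//B3LYP-D3(BJ)/def2-SVP in the gas phase, in free energy (low modes after Grimme, 1 atm), above the reactant at its lowest located minimum. Its partner at the other standard state is an 18.2 kcal/mol barrier at ωB97M-V/def2-TZVP//B3LYP-D3(BJ)/def2-SVP in the gas phase, in free energy (low modes after Grimme, 1 M), above the reactant at its lowest located minimum.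

Each of these is a correct figure for one saddle point, so a quoted barrier is complete only with its kind of energy, zero, level and medium named.

Now to where the step leads. The step has a reaction energy of -15.0 kcal/mol at B3LYP-D3(BJ)/def2-SVP in the gas phase, in electronic energy, between the minima at the two ends of the path. It also has a reaction energy of -21.3 kcal/mol at ωB97M-V/def2-TZVP//B3LYP-D3(BJ)/def2-SVP in the gas phase, in electronic energy, between the minima at the two ends of the path.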